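`CC(=O)[N-:8]/[N+:5](C)=[N:2]/C(F)(F)F.C[C:9]#[CH:7]`

Let's begin with the bonds you have to make: N2-C7 and N8-C9, two new bonds, in the reaction `CC(=O)[N-:8]/[N+:5](C)=[N:2]/C(F)(F)F.C[C:9]#[CH:7]>>CC(=O)[N:8]1[N:5](C)[N:2](C(F)(F)F)[CH:7]=[C:9]1C`. Nothing on the drawing breaks outright. N2-N5 drops to a single bond, and C7-C9 drops to a double bond.

Now read the left-hand molecule atom by atom. It holds a chain of three nitrogens: N8, N5 and N2. N8 carries the negative formal charge and the acetyl group. N5, in the middle, carries the positive formal charge and a methyl group. N2, at the other end of the chain, carries the trifluoromethyl group and is drawn with a double bond to N5. In the alkyne, C7 bears the hydrogen and C9 bears the methyl group. You can see what the drawing asks for: the two ends of the chain finish up bonded to the two alkyne carbons, N2 to C7 and N8 to C9. The product holds a five-membered ring of three nitrogens and two carbons. In it, C9 keeps its methyl group and stands beside N8.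

The step drawn here, read from left to right, is a 1,3-dipolar cycloaddition of an azimine to an alkyne.

You need two conventions for what comes next. Unless something else is named, an energy here is an electronic energy at B3LYP-D3(BJ)/def2-SVP in the gas phase, and a barrier is counted from the complex of the two partners. By bond order is meant the Wiberg bond order in the IAO basis.

Now put your finger on the pair N2 and C7 and on the pair N8 and C9. 26% into the stretch of the path in which the bonds change, the electronic energy at B3LYP-D3(BJ)/def2-SVP in the gas phase stands at 13.6 kcal/mol above the complex of the two partners; N2-C7 is 2.27 Å long (bond order 0.19), N8-C9 is 2.42 Å long (0.15).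

Where does the transition state lie? The transition state lies at 40% of the stretch of the path in which the bonds change. And how high does it stand? The calculation gives a 15.7 kcal/mol barrier in electronic energy above the complex of the two partners at B3LYP-D3(BJ)/def2-SVP in the gas phase. Next to it stands a 19.6 kcal/mol barrier in electronic energy above the complex of the two partners at ωB97M-V/def2-TZVP//B3LYP-D3(BJ)/def2-SVP in the gas phase. What do the bond changes themselves tell you about its place? Judged by how far the bond changes have come, the transition state is early. Along the path the bonds change in one stage.

Now return to N2-C7 and N8-C9. 51% into the stretch of the path in which the bonds change, the electronic energy at B3LYP-D3(BJ)/def2-SVP in the gas phase stands at 13.8 kcal/mol above the complex of the two partners; N2-C7 is 2.00 Å long (bond order 0.49), N8-C9 is 2.11 Å long (0.42).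

Note that the point at 51% of that stretch is not the path's end: its energy stands 73.0 kcal/mol above the minimum at the product end of the path. The whole step comes out with a reaction energy of -59.2 kcal/mol in electronic energy between the minima at the two ends of the path at B3LYP-D3(BJ)/def2-SVP in the gas phase.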